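Start with what the drawings alone show. In `CC(=O)[C:6]#[N+:3][O-:7]` the carbon C6 carries an acetyl group and is drawn with a triple bond to N3, which bears a formal positive charge; N3 is joined in turn to O7, which bears the formal negative charge. In `CO/[CH:5]=[CH:9]/C#N` the double bond C9-C5 has a methoxy group on C5 and a cyano group on C9, placed trans across the double bond. The product `CO[C@@H:5]1[O:7][N:3]=[C:6](C(C)=O)[C@H:9]1C#N` is a ring of five atoms, in which C5 still holds its methoxy group, C9 its cyano group and C6 its acetyl group.

Which bonds have to change to get there? Two new bonds are needed. C6-C9 forms, and O7-C5 forms. As drawn, C6-N3 drops to a double bond, and C9-C5 drops to a single bond. At the saddle point the reacting atoms form a ring of five atoms.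

A drawing gives no heights and no distances. Three things remain open. How high is the climb? Where on the path does the top lie? And how do the two new bonds stand at a given point of the path?

Before any number can be trusted, it has to be clear what it is counted from and what it means. On the energies, barriers are counted from the complex of the two partners; unless something else is named they are given in electronic energy, in the gas phase, at B3LYP-D3(BJ)/def2-SVP. On the bonds, the bond orders are of Wiberg's kind, in the IAO basis.

Now walk the path from the reactant end. The thing to look at on the way up is the pair of gaps that must close, the one between C6 and C9 and the one between O7 and C5, and what the energy is there. In the calculation, 26% into the stretch of the path in which the bonds change, the electronic energy at B3LYP-D3(BJ)/def2-SVP in the gas phase stands at 16.2 kcal/mol above the complex of the two partners; C6-C9 is 2.28 Å long (bond order 0.22), O7-C5 is 2.37 Å long (0.16).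

Is that already the top? As for the location of the saddle point, the transition state comes at 32% of the stretch of the path in which the bonds change. A sceptic also wants that position weighed against the bond changes themselves: judged by how far the bond changes have come, the transition state is early.

How high is the top, then? The computed path has a barrier of 16.6 kcal/mol in electronic energy above the complex of the two partners at B3LYP-D3(BJ)/def2-SVP in the gas phase. One method alone is thin evidence, and a second energy on the same geometry yields a barrier of 19.4 kcal/mol in electronic energy above the complex of the two partners at ωB97M-V/def2-TZVP//B3LYP-D3(BJ)/def2-SVP in the gas phase.

Does anything interrupt the change of the bonds, a pause between one closure and the other? On this point along the path the bonds change in one stage. What can be said of each new bond separately is where it reaches its midpoint: C6-C9 is half changed at 43% of the stretch of the path in which the bonds change, and O7-C5 is half changed at 60% of that stretch.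

What remains is the product side. The same two contacts are the ones to inspect again, now with the question of what each bond length and bond order is and where the energy stands relative to the complex. Beyond the saddle point, 76% into the stretch of the path in which the bonds change, the electronic energy at B3LYP-D3(BJ)/def2-SVP in the gas phase stands at 6.5 kcal/mol below the complex of the two partners; C6-C9 is 1.66 Å long (bond order 0.86), O7-C5 is 1.88 Å long (0.59).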